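Start with what sits at the reacting atoms in the reaction as drawn, `COc1ccc([C@@H:4]([CH:3]=[CH2:9])[O:7][C:5]#[N:8])cc1>>COc1ccc(/[CH:4]=[CH:3]\[CH2:9][N:8]=[C:5]=[O:7])cc1`: C4 carries a hydrogen, an aryl ring with a methoxy group para to C4, a vinyl group made up of C3 and C9, and O7 of a cyanate group. As drawn, from left to right, this step is a [3,3]-sigmatropic rearrangement of an allylic cyanate or thiocyanate to an isocyanate or isothiocyanate.

The starting material, `[CH2:9]=[CH:3][C@@H:4]([O:7][C:5]#[N:8])c1ccc(OC)cc1`, has C4 as its one stereocentre as drawn. O7 links C4 to C5, and C5 carries N8 through a triple bond, with nothing further on the nitrogen. C3 bears one hydrogen, and C9 is the methylene end of the alkene, with two hydrogens. Neither the aryl ring nor its methoxy group has a bond that changes in this step.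

Read as a chain, the reacting atoms run C9, C3, C4, O7, C5, N8, which puts the two atoms of the new bond at opposite ends. The N8-C9 bond forms and the O7-C4 bond breaks. Along the oxygen side of the chain, C5-O7 rises to a double bond, while N8-C5 drops from a triple to a double bond. Along the carbon side, C4-C3 rises to a double bond and C3-C9 drops to a single bond. At the saddle point the reacting atoms form a ring of six atoms.

In the product, `COc1ccc(/[CH:4]=[CH:3]\[CH2:9][N:8]=[C:5]=[O:7])cc1`, C9 is a methylene group bearing the nitrogen of an isocyanate group. C4 is now an alkene carbon carrying the aryl ring and one hydrogen, and it is no longer a stereocentre. As drawn, the aryl ring and C9 stand cis across the new alkene.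

Gas phase, electronic energies, barriers from the reactant at its lowest located minimum; the geometries come from B3LYP-D3(BJ)/def2-SVP. Between B3LYP-D3(BJ)/def2-SVP and ωB97M-V/def2-TZVP this step's barrier moves by +6.3 kcal/mol: from 11.8 kcal/mol to 18.1 kcal/mol. Eight of ten of the 165 steps of its class computed alike show a move between +4.1 kcal/mol and +6.9 kcal/mol, with a median of +5.1 kcal/mol: this step lies inside that span. The barrier at B3LYP-D3(BJ)/def2-SVP with the class's median added came within 1.8 kcal/mol of the barrier at ωB97M-V/def2-TZVP in eight of ten or more of these steps: allow for as much on a next step of the class. Tried on this step: 16.9 kcal/mol expected, 18.1 kcal/mol found at ωB97M-V/def2-TZVP: off by 1.2 kcal/mol, inside the allowance.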